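`C1CC1[C:8]([CH:9]=[CH2:6])=[CH2:1].O=C[CH:4]=[CH2:5]`

Look at the ring of six reacting atoms at the saddle point: C1, C8, C9 and C6 of the diene `C1CC1[C:8]([CH:9]=[CH2:6])=[CH2:1]`, C5 and C4 of its partner `O=C[CH:4]=[CH2:5]`. The diene carries a cyclopropyl group on C8 and is s-cis at the saddle point; the partner carries an aldehyde group on C4, and the approach is endo. What has to happen? Read it off the product `O=C[C@H:4]1[CH2:1][C:8](C2CC2)=[CH:9][CH2:6][CH2:5]1`. C6-C5 forms and C1-C4 forms. C6-C9, C8-C1 and C5-C4 each drop to a single bond, while C9-C8 rises to a double bond. The product is a cyclohexene that keeps the cyclopropyl group on C8 and the aldehyde group on C4.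

Where do the structures come from? The saddle point and the minima on both sides were optimised at B3LYP-D3(BJ)/def2-SVP in the gas phase; every other level you meet below is a single point on those structures. Before any energy, you need the convention: unless something else is named, an energy here is an electronic energy at B3LYP-D3(BJ)/def2-SVP in the gas phase, and a barrier is counted from the separated molecules.

Now the questions. How high is the barrier at the level of the structures? What do the other levels make of the same step? And what does the dispersion term do?

Start at home, where you find a barrier in electronic energy above the separated molecules at B3LYP-D3(BJ)/def2-SVP in the gas phase that comes to 8.0 kcal/mol. Leave the dispersion term out, and the calculation returns a barrier in electronic energy above the separated molecules at B3LYP/def2-SVP//B3LYP-D3(BJ)/def2-SVP in the gas phase that comes to 17.5 kcal/mol. The next level yields a barrier in electronic energy above the separated molecules at M06-2X/6-31G(d)//B3LYP-D3(BJ)/def2-SVP in the gas phase that comes to 11.0 kcal/mol. The remaining level of the set has a barrier in electronic energy above the separated molecules at ωB97M-V/def2-TZVP//B3LYP-D3(BJ)/def2-SVP in the gas phase that comes to 16.0 kcal/mol.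

What about the reaction energy? At home it is a reaction energy in electronic energy between the separate, relaxed molecules of the two sides at B3LYP-D3(BJ)/def2-SVP in the gas phase that comes to -45.6 kcal/mol. Taking the other levels in the same order, you get a reaction energy in electronic energy between the separate, relaxed molecules of the two sides at B3LYP/def2-SVP//B3LYP-D3(BJ)/def2-SVP in the gas phase that comes to -39.2 kcal/mol, then a reaction energy in electronic energy between the separate, relaxed molecules of the two sides at M06-2X/6-31G(d)//B3LYP-D3(BJ)/def2-SVP in the gas phase that comes to -50.8 kcal/mol. The list closes with a reaction energy in electronic energy between the separate, relaxed molecules of the two sides at ωB97M-V/def2-TZVP//B3LYP-D3(BJ)/def2-SVP in the gas phase that comes to -45.9 kcal/mol.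

Only now the shifts against the home level. On the dispersion term: at B3LYP-D3(BJ)/def2-SVP, in electronic energy, the D3(BJ) dispersion term lowers the barrier, counted from the separated molecules, by 9.5 kcal/mol. Then, in electronic energy in the gas phase, the change from B3LYP-D3(BJ)/def2-SVP to M06-2X/6-31G(d)//B3LYP-D3(BJ)/def2-SVP raises the barrier, counted from the separated molecules, by 3.0 kcal/mol. Finally, in electronic energy in the gas phase, the change from B3LYP-D3(BJ)/def2-SVP to ωB97M-V/def2-TZVP//B3LYP-D3(BJ)/def2-SVP raises the barrier, counted from the separated molecules, by 8.0 kcal/mol.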